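`COC(=O)O[C:3]([CH2:9][O:4][CH:7]=[CH2:5])=[CH2:8]`

Six atoms make up the ring in which the bonds change: C3, C8, C5, C7, O4 and C9. They are easiest to find by walking along the labelled starting material, `COC(=O)O[C:3]([CH2:9][O:4][CH:7]=[CH2:5])=[CH2:8]`. C8 is a methylene end, double-bonded to C3. C3 carries the methyl carbonate group and is also bonded to C9. C9 is a methylene bonded to the ether oxygen O4. O4 is bonded to C7, and C7 is double-bonded to the other methylene end, C5. In the starting material this ring is still open: C5 and C8 are the two ends of the chain, and they share no bond.

Now read across to the product, `[CH2:9]=[C:3]([CH2:8][CH2:5][CH:7]=[O:4])OC(=O)OC`. One bond must form and one must break, on opposite sides of the ring. C5-C8 forms and joins the two ends. O4-C9 breaks and cuts the chain at the oxygen. The double bonds move along with them: C7-O4 rises to a double bond, and C9-C3 rises to a double bond, while C5-C7 drops to a single bond and C3-C8 drops to a single bond. On the product side, O4 is an aldehyde oxygen on C7, C9 is the new methylene end on C3, and C3, C8, C5 and C7 form one unbroken carbon chain. The methyl carbonate group stays on C3 on both sides. The whole change, atom by atom, is `COC(=O)O[C:3]([CH2:9][O:4][CH:7]=[CH2:5])=[CH2:8]>>COC(=O)O[C:3](=[CH2:9])[CH2:8][CH2:5][CH:7]=[O:4]`.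

So the list of bonds leaves nothing to choose. The fork lies in the shape of the ring at the transition state: two paths leave this one structure and make and break the same bonds, and they go by the names chair and boat. How high is the barrier on each? Does the shape of the ring show up in the energy of the reaction? And does it show up in the bonds at the transition state?

For the energies, energies are given in electronic energy at ωB97M-V/def2-TZVP//B3LYP-D3(BJ)/def2-SVP in the gas phase, unless something else is named, and a barrier is counted from the reactant at its lowest located minimum. Chair and boat share one starting point, so their two transition states can be set directly side by side. Doing that, from the boat path to the chair path the barrier in electronic energy above the reactant at its lowest located minimum at ωB97M-V/def2-TZVP//B3LYP-D3(BJ)/def2-SVP in the gas phase goes down by 2.2 kcal/mol, from 36.9 kcal/mol to 34.7 kcal/mol. With both figures in hand, the chair path is favoured over the boat path, of the paths computed.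

What about the far side of the barrier? Both paths end in the same aldehyde. For that end of the reaction, the reaction energy in electronic energy between the separate, relaxed molecules of the two sides at ωB97M-V/def2-TZVP//B3LYP-D3(BJ)/def2-SVP in the gas phase on the boat path, -18.4 kcal/mol, and that on the chair path, -18.4 kcal/mol, are about the same.

That leaves the transition states themselves. For following the bonds, the bond orders are of Wiberg's kind, in the IAO basis, at B3LYP-D3(BJ)/def2-SVP. Where does each saddle point stand on the way from reactant to product? The transition state is central in both paths. How far have the bonds come on the two paths, set side by side? The two paths are about the same in the mean share of their change in bond order that the two forming and breaking bonds have made, the share of its change in bond order that C5-C8 has made, the share of its change in bond order that O4-C9 has made and the synchronicity, all at the transition state.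

Within each path, which has come further, the bond being made or the bond being lost? Taking the boat structure, O4-C9 is further along than C5-C8 at the boat transition state. Turning to the chair structure, at the chair transition state, C5-C8 is less advanced than O4-C9.

And how does the gap look with the energies from the geometry optimisation itself? The barrier in electronic energy above the reactant at its lowest located minimum at B3LYP-D3(BJ)/def2-SVP in the gas phase on the boat path, 32.0 kcal/mol, is higher than that on the chair path, 29.3 kcal/mol.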